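Start with the dipole `[CH2:2]=[NH+:1][CH2-:5]`: nitrogen N1 stands in the middle and also carries a hydrogen, and the end carbons C2 and C5 carry hydrogens and no other group. The alkene `CC(C)/[CH:8]=[CH:6]\C` is drawn cis. Its C6 bears a methyl group, its C8 bears an isopropyl group, and each of these two carbons keeps one hydrogen.

Which bonds must change? The drawing answers for both paths at once: `[CH2:2]=[NH+:1][CH2-:5].CC(C)/[CH:8]=[CH:6]\C>>CC(C)[C@@H:8]1[CH2:5][NH:1][CH2:2][C@@H:6]1C`. C2 joins C6 and C5 joins C8, so two bonds form and a ring of five atoms closes in the same step. The new bonds are the same on each path, and the two paths go by the names endo and exo.

What might separate two paths that make the same bonds? The forecaster reasoned that the dipole carried no group that could engage the substituents of the alkene. It reasoned that the difference would come down to where the methyl and isopropyl groups would sit at the transition state. The forecaster pictured them lying over the dipole on the endo path, against the hydrogens on C2, C5 and N1. On the exo path they would point away into open space. The forecaster judged that the influence of these alkyl groups would be one of size, with the isopropyl group the costlier to place over the dipole. The forecaster expected that the exo path would have the lower barrier, and it guessed a size for the gap between the two.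

Energies are given in electronic energy at ωB97M-V/def2-TZVP//B3LYP-D3(BJ)/def2-SVP in the gas phase and a barrier is counted from the separated molecules, unless something else is named. On the two barriers, the blind forecast that the exo path would have the lower barrier holds: the barrier in electronic energy above the separated molecules at ωB97M-V/def2-TZVP//B3LYP-D3(BJ)/def2-SVP in the gas phase on the exo path, 2.8 kcal/mol, is lower than that on the endo path, 4.2 kcal/mol. The blind forecast of 1.5 kcal/mol for the gap by which the exo path would lie below the other, both barriers taken in electronic energy above the separated molecules at ωB97M-V/def2-TZVP//B3LYP-D3(BJ)/def2-SVP in the gas phase, came out 0.1 kcal/mol too large, which counts as a hit.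

What do the two transition states look like? In the calculation, the endo path reaches a structure in which the reacting atoms form a ring of five atoms. There, C2-C6 at the endo transition state, 2.42 Å, is shorter than C5-C8, 2.52 Å. How far have these bonds come? The bond orders are of Wiberg's kind, in the IAO basis, at B3LYP-D3(BJ)/def2-SVP. On this measure, at the endo transition state, C2-C6 and C5-C8 are about equally far along.

The exo path goes through its own transition state, with the same ring of five reacting atoms. In this structure, C2-C6 at the exo transition state, 2.45 Å, is shorter than C5-C8, 2.51 Å. The progress of the two bonds reads alike here: C2-C6 and C5-C8 are about equally far along at the exo transition state.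

What, then, of the fork itself? In the calculation, the exo path is favoured over the endo path, of the paths computed, and the barrier in electronic energy above the separated molecules at ωB97M-V/def2-TZVP//B3LYP-D3(BJ)/def2-SVP in the gas phase of the endo path lies 1.4 kcal/mol above that of the exo path.

Where do the saddle points stand along their paths? The transition state is early in both paths. Set side by side, the two paths are about the same in the C5-C8 distance, the share of its change in bond order that C2-C6 has made and the share of its change in bond order that C5-C8 has made, all at the transition state. For the other new bond the two structures have C2-C6 at 2.42 Å at the endo transition state and C2-C6 at 2.45 Å at the exo transition state.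

Both paths end in the ring `CC(C)[C@@H]1CNC[C@@H]1C`. The reaction energy in electronic energy between the separate, relaxed molecules of the two sides at ωB97M-V/def2-TZVP//B3LYP-D3(BJ)/def2-SVP in the gas phase on the exo path, -72.0 kcal/mol, and that on the endo path, -72.0 kcal/mol, are about the same.

One further comparison of the computed barriers remains: the barrier in electronic energy above the separated molecules at B3LYP-D3(BJ)/def2-SVP in the gas phase on the exo path, 0.7 kcal/mol, and that on the endo path, 1.6 kcal/mol, are about the same.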